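`CC(C)/[CH:6]=[S+:4]/[O-:8].C1CC([CH:3]=[CH2:7])C1>>CC(C)[C@H:6]1[S:4][O:8][CH2:7][C@@H:3]1C1CCC1`

`CC(C)/[CH:6]=[S+:4]/[O-:8].C1CC1[CH:3]=[CH2:7]>>CC(C)[C@@H:6]1[S:4][O:8][CH2:7][C@H:3]1C1CC1`

Read from left to right, both reactions drawn here are of one class: each is a 1,3-dipolar cycloaddition of a sulfine (a thiocarbonyl oxide) to an alkene.

The single change between the two structures is the carbocycle on C3: a four-membered ring in the cyclobutyl member, a three-membered ring in the cyclopropyl member. Everything else in the two sets of reactants is identical. The dipole in both reactions is the sulfine `CC(C)/[CH:6]=[S+:4]/[O-:8]`. Its C6 carries an isopropyl group and one hydrogen and is doubly bonded to S4, which bears a formal positive charge; O8, attached to S4, bears a formal negative charge. The alkene is `[CH2:7]=[CH:3]C1CCC1` in the cyclobutyl member and `[CH2:7]=[CH:3]C1CC1` in the cyclopropyl member, with the carbocycle and one hydrogen on C3 and with C7 as the methylene end. In both reactions two bonds form, C6-C3 and O8-C7, while C6-S4 drops to a single bond and C3-C7 drops to a single bond. The changed group therefore stands directly on an atom that gains a bond, and none of its own ring atoms is a reacting atom. The products, `CC(C)[C@H:6]1[S:4][O:8][CH2:7][C@@H:3]1C1CCC1` and `CC(C)[C@@H:6]1[S:4][O:8][CH2:7][C@H:3]1C1CC1`, are uncharged saturated five-membered rings running through C6, S4, O8, C7 and C3, with the isopropyl group on C6 and the carbocycle on C3.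

Both members' barriers are counted from the separated molecules; one set of geometries, from B3LYP-D3(BJ)/def2-SVP, serves both levels; which barrier is the lower is said only for gaps over 1.0 kcal/mol; the kind of energy and the medium stay the same throughout: electronic energy, in the gas phase.

At B3LYP-D3(BJ)/def2-SVP the calculation gives 11.1 kcal/mol for the cyclobutyl member and 12.2 kcal/mol for the cyclopropyl member; the gap is 1.1 kcal/mol, and the lower barrier is the cyclobutyl member's.

At B3LYP-D3(BJ)/def2-TZVP, the cyclobutyl member has a barrier of 19.8 kcal/mol and the cyclopropyl member one of 20.9 kcal/mol; the cyclobutyl member's is the lower by 1.1 kcal/mol.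

With the change of level the cyclobutyl member's barrier moves by +8.7 kcal/mol and the cyclopropyl member's by +8.7 kcal/mol: taken as the cyclopropyl member's barrier less the cyclobutyl member's, the gap is +1.1 kcal/mol before the change and after, the same to the tenth.

Taking the counted pairs of the class together, 450 pairs of 356 reactions, 9.0 kcal/mol is the median size of a barrier's move and 0.9 kcal/mol that of a gap's; eight of ten gaps move by 1.5 kcal/mol or less; of the 302 pairs with a called gap at B3LYP-D3(BJ)/def2-SVP the order is the same at B3LYP-D3(BJ)/def2-TZVP for 248, the other way round for none and too close to call for 54; this pair is among those counted.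

For a further pair of this class, carry the gap over from B3LYP-D3(BJ)/def2-SVP to B3LYP-D3(BJ)/def2-TZVP unchanged and allow 1.5 kcal/mol, which covers eight cases of ten; against a gap's 0.9 kcal/mol, a barrier's own median move is 9.0 kcal/mol: twice as much or more; the 1.5 kcal/mol comes from the spread of the gaps' moves and says nothing of the error of either level.

This pair's gap moves by 0.0 kcal/mol, within the allowance of 1.5 kcal/mol; the cyclobutyl member has the lower barrier at B3LYP-D3(BJ)/def2-SVP and at B3LYP-D3(BJ)/def2-TZVP alike: the order holds.

How often such an estimate holds was counted on some computed cases of the class; for further cases it may hold less often.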